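The forecaster thought at once of a sigmatropic shift on seeing `CC(C)C[C:5]([S:7][CH2:2][CH:3]=[CH2:8])=[CH2:9]` beside `CC(C)C[C:5](=[S:7])[CH2:9][CH2:8][CH:3]=[CH2:2]`. Let us put both on the board and follow the atoms round. In the reactant, S7 is bonded to C5 and to C2. C5 carries the isobutyl group and a double bond to the methylene C9. C2 is a methylene attached to C3, and C3 is doubly bonded to the terminal carbon C8. In the product, S7 is bonded to C5 alone, as a thiocarbonyl group, and the chain runs from C5 through C9, C8 and C3 out to C2, which is now the terminal alkene carbon. What the drawing demands is this: C9-C8 forms, S7-C2 breaks, C5-S7 rises to a double bond, C2-C3 rises to a double bond, C9-C5 drops to a single bond and C3-C8 drops to a single bond. The reacting atoms form a ring of six atoms at the saddle point, and the ring we are asked about is the boat.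

Now the reasoning from the structures alone. The forecaster reasoned that a boat would carry eclipsing interactions and a poorer alignment of the two developing pi systems, so it expected this path to cost more than a chair alternative would. The isobutyl group on C5 was thought to change the barrier only slightly. The forecaster argued that sulfur is large and soft and that its bond to carbon is long and weak, so the bond to C2 should be quite stretched while the new carbon-carbon bond should still be long. The forecaster judged that the bonds traded on one side would be worth roughly as much as those on the other, so the overall energy change should be small. From that it inferred a saddle point that should sit near the middle of the path, with breaking and making roughly balanced.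

We turn to the optimised geometry, beginning with the new carbon-carbon bond. The saddle point has C9-C8 measuring 2.21 Å at the transition state, against C9-C8 measuring 1.54 Å at the product end of the path. The blind forecast of 2.30 Å for C9-C8 at the transition state is 0.09 Å longer than the calculated value and counts as a hit. For the sulfur-carbon bond we start with S7-C2 measuring 1.83 Å at the reactant end of the path and arrive at S7-C2 measuring 2.44 Å at the transition state. On that distance, the forecast of 2.50 Å for S7-C2 is 0.06 Å longer than the calculated value and counts as a hit.

How high is the climb? A word on conventions comes before the answer: unless something else is named, an energy here is an electronic energy with zero-point energy at ωB97M-V/def2-TZVP on geometries from B3LYP-D3(BJ)/def2-SVP in the gas phase, and a barrier is counted from the minimum at the reactant end of the path. The boat saddle point then stands at a barrier of 31.0 kcal/mol in electronic energy with zero-point energy above the minimum at the reactant end of the path at ωB97M-V/def2-TZVP//B3LYP-D3(BJ)/def2-SVP in the gas phase. The blind forecast of 31.0 kcal/mol for the barrier in electronic energy with zero-point energy above the minimum at the reactant end of the path at ωB97M-V/def2-TZVP//B3LYP-D3(BJ)/def2-SVP in the gas phase is exactly the calculated value and counts as a hit. Across the whole step we find a reaction energy of -2.1 kcal/mol in electronic energy with zero-point energy between the minima at the two ends of the path at ωB97M-V/def2-TZVP//B3LYP-D3(BJ)/def2-SVP in the gas phase.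

Where along the path does this saddle point lie? Here we need bond orders, and by bond order is meant the Wiberg bond order in the IAO basis, by charge the IAO charge, at B3LYP-D3(BJ)/def2-SVP. At the top, C9-C8 stands at 39% of its change in bond order at the transition state, and S7-C2 stands at 60% of its change in bond order. By this measure breaking runs ahead of making, whereas the forecaster had expected the two to be roughly balanced. The calculation adds that on average the two forming and breaking bonds stand at 49% of their change in bond order. As to the place of the transition state, the blind forecast that the transition state would be central holds: the saddle point is central.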